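The question: starting from `Cl[C:7]#[N+:9][N-:5]c1ccccc1.C[C:8](CO)=[CH2:1]>>C[C@:8]1(CO)[N:5](c2ccccc2)[N:9]=[C:7](Cl)[CH2:1]1`, how high is the barrier and what does the transition state look like?

The forecaster saw the two reactants, the product and the bonds that change, and it saw no number of the calculation. The step drawn here, read from left to right, is a 1,3-dipolar cycloaddition of a nitrile imine to an alkene. Partner A is `Cl[C:7]#[N+:9][N-:5]c1ccccc1`, which bears N5, C7 and N9, and partner B is `[CH2:1]=[C:8](C)CO`, which bears C1 and C8. In partner A, the chain runs from C7, which carries the chlorine, through N9 to N5, which carries the phenyl group. In partner B, C8 bears a methyl group and a hydroxymethyl group, and C1 is the methylene end of the double bond. Two bonds form, C7-C1 and N5-C8, and the drawn product is a five-membered ring of C1, C7, N9, N5 and C8, with N9 doubly bonded to C7 and with the chlorine still on C7. C1-C8 drops to a single bond.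

The forecaster reasoned that the phenyl group on N5 and the chlorine on C7 would delocalize charge in partner A and lower its reactivity somewhat. It reasoned that partner B was an unactivated alkene, and it concluded that the barrier should sit a bit above that of activated partners. The forecaster expected the cost of bringing two molecules together to add to the electronic barrier. The forecaster pictured C7 as the electrophilic end of partner A and C1 as the accessible end of the alkene, and it expected the carbon-carbon bond to form ahead of the other. The forecaster argued that the nitrogen-carbon bond should trail, with the substituted C8 and the softer overlap at the nitrogen end holding it back. It expected both forming bonds to stay longer than their final lengths at the transition state. It expected the alkene to be only partly pyramidalized. The forecaster concluded that the transition state would be early.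

In all that comes now, energies are given in free energy (low modes after Grimme, 1 M) at ωB97X-D/def2-TZVP//B3LYP-D3(BJ)/def2-SVP in the gas phase and a barrier is counted from the separated molecules, unless something else is named. The barrier is the next thing to settle. In the calculation, keeping the structures of the saddle point and of the minima on both sides as B3LYP-D3(BJ)/def2-SVP gave them, the barrier in free energy (low modes after Grimme, 1 M) above the separated molecules in the gas phase is 5.7 kcal/mol at B3LYP-D3(BJ)/def2-SVP, 15.1 kcal/mol at B3LYP/6-31G(d), 5.1 kcal/mol at B3LYP-D3(BJ)/6-31G(d), 6.0 kcal/mol at PBE0-D3(BJ)/def2-SVP and 13.4 kcal/mol at ωB97X-D/def2-TZVP. The blind forecast of 21.0 kcal/mol for the barrier in free energy (low modes after Grimme, 1 M) above the separated molecules at ωB97X-D/def2-TZVP//B3LYP-D3(BJ)/def2-SVP in the gas phase lies 7.6 kcal/mol over the calculated value.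

The step as a whole comes with a -57.1 kcal/mol reaction energy in free energy (low modes after Grimme, 1 M) between the separate, relaxed molecules of the two sides at ωB97X-D/def2-TZVP//B3LYP-D3(BJ)/def2-SVP in the gas phase. The path runs in one stage, and the saddle point carries a single imaginary frequency of 205i cm-1. Next comes the cost of deforming the partners. The electronic distortion energy of partner B at B3LYP-D3(BJ)/def2-SVP in the gas phase, 3.1 kcal/mol, is smaller than that of partner A, 7.9 kcal/mol. Opposite that distortion stands an electronic interaction energy of -18.4 kcal/mol between the two distorted partners at the transition state at B3LYP-D3(BJ)/def2-SVP in the gas phase. Turning to the frontier orbitals, the gap from the HOMO of partner A to the LUMO of partner B at B3LYP-D3(BJ)/def2-SVP, 6.5 eV, is larger than the gap from the HOMO of partner B to the LUMO of partner A at B3LYP-D3(BJ)/def2-SVP, 4.4 eV.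

Now the geometry of the saddle point. The optimised structure has C7-C1 at 2.37 Å at the transition state, and the finished ring has C7-C1 at 1.50 Å at the product end of the path. The blind forecast of 2.20 Å for C7-C1 at the transition state is 0.17 Å shorter than the calculated value. At the nitrogen end the saddle point has N5-C8 at 2.82 Å, and the finished ring has N5-C8 at 1.51 Å at the product end of the path. The blind forecast of 2.60 Å for N5-C8 at the transition state is 0.22 Å shorter than the calculated value.

How far have the bonds come at this point? For that question, the bond orders are of Wiberg's kind, in the IAO basis and the charges are IAO charges, at B3LYP-D3(BJ)/def2-SVP. The two forming bonds show C7-C1 with a bond order of 0.20 at the transition state and N5-C8 with a bond order of 0.10. C7-C1 has covered 20% of the way to its product bond order, and N5-C8 has covered 10% of the way to its product bond order. On average the two forming bonds stand at 15% of their change in bond order, with a synchronicity of 0.68 at the transition state. The bonds already present in the partners show C7-N9 with a bond order of 2.03 at the transition state, C1-C8 with a bond order of 1.70 and N9-N5 with a bond order of 1.37. Along the path N5-C8 lags behind C7-C1. The blind forecast that the transition state would be early holds: the transition state is early.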